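The question is how the group on the methylene next to a terminal alkyne changes the barrier of its cycloaddition with an azomethine ylide, and which other quantity changes along with that barrier.

The ylide is the same in all four reactions: `C[N+:4](=[CH2:5])[CH2-:3]`. Its nitrogen N4 bears a methyl group and two carbons, C3 and C5, and each of these carbons carries two hydrogens. As drawn, N4 has a formal positive charge and a double bond to C5, while C3 has a formal negative charge. The two carbons C3 and C5 are the ends that react.

The partner is a terminal alkyne, here `CN(C)C(=O)C[C:8]#[CH:6]`. Its end carbon C6 bears a hydrogen in every member. C8 bears a methylene, and the group that varies sits on that methylene, with one atom between the group and C8. The other three alkynes are `C#CCC(C)(C)C`, `C#CCC(OC)OC` and `C#CCN(C)C(C)=O`.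

Read outward from the methylene, three of the groups begin with a carbon atom and one begins with a nitrogen atom. In the dimethylcarbamoyl group that carbon is a carbonyl carbon bonded to an amide nitrogen. In the tert-butyl group it bears three methyl groups, and in the dimethoxymethyl group it bears two methoxy groups and a hydrogen. The acetyl(methyl)amino group is bound through its nitrogen, which bears a methyl group and an acetyl group. Two members therefore contain an amide unit, attached through its carbon in one and through its nitrogen in the other. One member has two ether oxygens, and one has only carbon and hydrogen in its group.

The reaction as drawn for the dimethylcarbamoyl member is `C[N+:4](=[CH2:5])[CH2-:3].CN(C)C(=O)C[C:8]#[CH:6]>>CN(C)C(=O)C[C:8]1=[CH:6][CH2:5][N:4](C)[CH2:3]1`. The same change takes place in all four members. C5-C6 forms and C3-C8 forms, and the reacting atoms make a ring of five atoms at the transition state. C5-N4 drops to a single bond, and C6-C8 drops to a double bond. The varied group stays on the methylene attached to C8.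

From the structures alone, a forecaster ranked the four members. The forecaster reasoned that the ylide was an electron-rich dipole. It argued that the barrier would depend mainly on how low the empty orbital of the alkyne sat. A group pulling electron density out of the triple bond through the methylene should lower the barrier. A group pushing density in should raise it. The forecaster judged the inductive pull of the dimethylcarbamoyl group to be the strongest of the set, so that member should have the lowest barrier. The acetyl(methyl)amino group was expected to come second, with its nitrogen withdrawing somewhat less than a carbonyl. The dimethoxymethyl group should come third because its two oxygens would stand one bond further from the alkyne and their pull would be diluted. The tert-butyl group was expected to release electron density and to hinder the approach of C3, and it should have the highest barrier.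

Now to the barriers. Unless something else is named, barriers are counted from the separated molecules and given in electronic energy, in the gas phase, at ωB97M-V/def2-TZVP//B3LYP-D3(BJ)/def2-SVP. The blind forecast that the barriers would rise in the order the dimethylcarbamoyl member, the acetyl(methyl)amino member, the dimethoxymethyl member and the tert-butyl member holds as far as the calculation tells them apart: in rising order of the barrier in electronic energy above the separated molecules at ωB97M-V/def2-TZVP//B3LYP-D3(BJ)/def2-SVP in the gas phase: the acetyl(methyl)amino member, -2.5 kcal/mol, and the dimethylcarbamoyl member, -2.0 kcal/mol, about the same; the dimethoxymethyl member, -0.8 kcal/mol; the tert-butyl member, 0.8 kcal/mol. Across the four members the calculation finds a range of 3.3 kcal/mol between the lowest and the highest value of the barrier in electronic energy above the separated molecules at ωB97M-V/def2-TZVP//B3LYP-D3(BJ)/def2-SVP in the gas phase in the series.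

What do the four transition states look like? Bond orders are Wiberg bond orders in the IAO basis and charges are IAO charges, at B3LYP-D3(BJ)/def2-SVP. The transition state is early in all four members. How far have the two new bonds come there? C5-C6 has covered 14% of the way to its product bond order at the transition state of the acetyl(methyl)amino member, and C3-C8 has covered 14% of the way to its product bond order. In the next member, C5-C6 has covered 19% of the way to its product bond order at the transition state of the tert-butyl member, and C3-C8 has covered 18% of the way to its product bond order. For the remaining pair of members the comparison of the two bonds is a plain one: at the transition state of the dimethoxymethyl member, C5-C6 and C3-C8 are about equally far along, and C5-C6 and C3-C8 are about equally far along at the transition state of the dimethylcarbamoyl member.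

The gap between the two carbons that meet on the substituted side can be read from the optimised structures, which have a C3-C8 distance of 2.52 Å at the transition state of the tert-butyl member and a C3-C8 distance of 2.55 Å at the transition state of the dimethylcarbamoyl member. The other two structures have a C3-C8 distance of 2.57 Å at the transition state of the dimethoxymethyl member and a C3-C8 distance of 2.57 Å at the transition state of the acetyl(methyl)amino member.

The alkyne carbon nearest the varied group is the next place to look, and the calculation assigns a charge of -0.08 e on C8 at the transition state of the dimethylcarbamoyl member and a charge of -0.06 e on C8 at the transition state of the tert-butyl member. Beside these stand a charge of -0.07 e on C8 at the transition state of the dimethoxymethyl member and a charge of -0.08 e on C8 at the transition state of the acetyl(methyl)amino member. The ylide carbon that meets it has a charge of -0.31 e on C3 at the transition state of the dimethylcarbamoyl member and a charge of -0.32 e on C3 at the transition state of the tert-butyl member. The remaining two members show a charge of -0.33 e on C3 at the transition state of the dimethoxymethyl member and a charge of -0.34 e on C3 at the transition state of the acetyl(methyl)amino member.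

Last comes the reaction energy of each member. In rising order of the reaction energy in electronic energy between the separate, relaxed molecules of the two sides at ωB97M-V/def2-TZVP//B3LYP-D3(BJ)/def2-SVP in the gas phase: the acetyl(methyl)amino member, -89.8 kcal/mol; the dimethylcarbamoyl member, -88.3 kcal/mol, and the dimethoxymethyl member, -87.3 kcal/mol, about the same; the tert-butyl member, -84.7 kcal/mol. Does the reaction energy go along with the barrier here?

Among the four members, in every pair that differs in both, the lower barrier in electronic energy above the separated molecules at ωB97M-V/def2-TZVP//B3LYP-D3(BJ)/def2-SVP in the gas phase goes with the lower reaction energy between the separate, relaxed molecules of the two sides; in one further pair the barrier differs though the reaction energy does not.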